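The forecaster could see the structures, the bonds that change, the level, the medium and the question. It could see no number of the calculation. I start from that same place, and I read the drawing before anything else.

The step as drawn: `C/[CH:2]=[CH:3]/[CH:5]=[CH2:8].CO/[CH:6]=[CH:4]/C=O>>CO[C@H:6]1[C@@H:2](C)[CH:3]=[CH:5][CH2:8][C@@H:4]1C=O`.

As drawn, from left to right, this step is a Diels-Alder reaction.

Partner A is `[CH2:8]=[CH:5]/[CH:3]=[CH:2]/C`, which bears C2, C3, C5 and C8, and partner B is `CO/[CH:6]=[CH:4]/C=O`, which bears C4 and C6.

Atoms come first. C2 carries the methyl group. C8 is a methylene end. C6 carries the methoxy group. C4 carries the aldehyde group. Now the bonds. C8-C4 forms. C2-C6 forms. C5-C3 rises to a double bond. C8-C5 drops to a single bond. C3-C2 drops to a single bond. C4-C6 drops to a single bond. The product holds a six-membered ring of carbon atoms: C6, C2, C3, C5, C8, C4, and round to C6 again. That much I can commit to from the drawing alone.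

Now the forecaster's reasoning, and I keep it short. It reasoned that the aldehyde group on C4 would pull electron density. It reasoned that the methoxy group on C6 would push density back in. The forecaster concluded that partner B would be a weaker partner than a plain enal. The barrier should then sit noticeably above that of the parent pair. Joining C2 to C6 should also cost something, since it would put two substituted carbons together. The forecaster concluded with one figure for the barrier.

The two new bonds were expected to be unequal. The forecaster reasoned that the methyl on C2 and the methoxy on C6 would push that pair apart. It judged that C8 would be an open methylene end and that C4 would be accessible. It expected C8-C4 to be the shorter bond and C2-C6 the longer one. It pictured a strongly exothermic but clearly activated step, so the transition state should lie near the middle of the path.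

I turn to the calculation. What follows is electronic energy at ωB97X-D/def2-SVP on geometries from B3LYP-D3(BJ)/def2-SVP in the gas phase, with each barrier counted from the separated molecules, wherever nothing else is named.

I look at the frontier orbitals of the two molecules. Partner A has the HOMO of partner A at -6.2 eV at B3LYP-D3(BJ)/def2-SVP and the LUMO of partner A at -0.8 eV at B3LYP-D3(BJ)/def2-SVP. Partner B has the HOMO of partner B at -6.7 eV at B3LYP-D3(BJ)/def2-SVP and the LUMO of partner B at -1.4 eV at B3LYP-D3(BJ)/def2-SVP. The gap from the HOMO of partner A to the LUMO of partner B at B3LYP-D3(BJ)/def2-SVP, 4.8 eV, is smaller than the gap from the HOMO of partner B to the LUMO of partner A at B3LYP-D3(BJ)/def2-SVP, 6.0 eV.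

Next I ask what the saddle point costs each partner. In the calculation, the electronic distortion energy of partner B at B3LYP-D3(BJ)/def2-SVP in the gas phase, 16.5 kcal/mol, is smaller than that of partner A, 24.9 kcal/mol. Their contact brings an electronic interaction energy of -22.6 kcal/mol between the two distorted partners at the transition state at B3LYP-D3(BJ)/def2-SVP in the gas phase.

How high is the climb? The barrier in electronic energy above the separated molecules in the gas phase, always with the saddle point and the minima on both sides as optimised at B3LYP-D3(BJ)/def2-SVP, comes to 18.8 kcal/mol at B3LYP-D3(BJ)/def2-SVP, 29.7 kcal/mol at B3LYP/6-31G(d), 24.7 kcal/mol at ωB97X-D/6-311+G(d,p), 26.6 kcal/mol at ωB97X-D/def2-TZVP and 21.9 kcal/mol at ωB97X-D/def2-SVP. The blind forecast of 23.0 kcal/mol for the barrier in electronic energy above the separated molecules at ωB97X-D/def2-SVP//B3LYP-D3(BJ)/def2-SVP in the gas phase came out 1.1 kcal/mol too high, which counts as a hit.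

Now the two new bonds, one at a time. The product has C8-C4 at 1.55 Å at the product end of the path, and the optimised saddle point has C8-C4 at 2.34 Å at the transition state. The forecast of 2.15 Å for C8-C4 came out 0.19 Å too short.

I move on to the other new bond. The product has C2-C6 at 1.55 Å at the product end of the path, and the saddle point has C2-C6 at 2.05 Å at the transition state. The forecast of 2.30 Å for C2-C6 came out 0.25 Å too long.

Side by side, C8-C4 at the transition state, 2.34 Å, is longer than C2-C6, 2.05 Å.

Bond orders are my next measure. Bond orders are Wiberg bond orders in the IAO basis and charges are IAO charges, at B3LYP-D3(BJ)/def2-SVP. The two new bonds show a bond order of 0.33 for C8-C4 at the transition state and a bond order of 0.46 for C2-C6. The bonds already present in the partners show a bond order of 1.42 for C5-C3 and a bond order of 1.49 for C8-C5. Then come a bond order of 1.37 for C3-C2 and a bond order of 1.29 for C4-C6.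

Charge is next. Partner A has given up 0.09 e of charge at the transition state, and partner B has taken up 0.09 e of charge at the transition state. Atom by atom, I set each reactant end beside the saddle point. The methylene end shows -0.28 e on C8 at the reactant end of the path, then -0.24 e on C8 at the transition state. The aldehyde-bearing carbon shows -0.30 e on C4 at the reactant end of the path, then -0.25 e on C4 at the transition state. The methyl-bearing carbon shows -0.10 e on C2 at the reactant end of the path, then -0.10 e on C2 at the transition state. The methoxy-bearing carbon shows 0.13 e on C6 at the reactant end of the path, then 0.10 e on C6 at the transition state.

One question is left: where on the path does the saddle point stand? C8-C4 stands at 34% of its change in bond order, and C2-C6 stands at 48% of its change in bond order. The two forming bonds have made 41% of their change in bond order on average. I note the shape of the path as well: along the path the bonds change in one stage. The blind forecast that the transition state would be central holds: this is a central transition state.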